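Exam question: along the path of `C[C:7]#[N+:9][CH2-:2].C[C:3](Oc1ccccc1)=[CH2:1]>>C[C:7]1=[N:9][CH2:2][CH2:1][C@:3]1(C)Oc1ccccc1`, which bonds change, where does the transition state lie and how high is the barrier?

Answer. At the reactant end stand two separate molecules. In `[CH2-:2][N+:9]#[C:7]C`, C7 carries a methyl group and is triple-bonded to N9, which bears the formal positive charge. N9 is also joined to C2, a methylene end that bears the formal negative charge. In `[CH2:1]=[C:3](C)Oc1ccccc1`, C3 carries a methyl group and a phenoxy group and is double-bonded to C1, a second methylene end. At this end of the path C7 and C3 share no bond, and C2 and C1 share none either.

The drawn product `C[C:7]1=[N:9][CH2:2][CH2:1][C@:3]1(C)Oc1ccccc1` holds a five-membered ring. Its atoms are C7, N9, C2, C1 and C3 in that order around the ring. N9 is double-bonded to C7 there and single-bonded to C2, C3 keeps its methyl and phenoxy groups, C7 keeps its methyl group, and no formal charge remains. C7 and C2, on either side of N9, are the atoms that take up new partners, and C3 and C1, the two carbons of the drawn double bond, are the atoms they join. Two bonds form, C7-C3 and C2-C1, and C3-C1 drops to a single bond.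

As drawn, from left to right, this step is a 1,3-dipolar cycloaddition of a nitrile ylide to an alkene.

In what comes next, read every energy as electronic energy at B3LYP-D3(BJ)/def2-SVP in the gas phase unless the sentence names something else, and every barrier as measured from the complex of the two partners. Charges are IAO charges and bond orders are Wiberg bond orders in the IAO basis.

The atoms to look at are C7 and C3, and C2 and C1, the two pairs that must join: 1% of the way along the stretch of the path in which the bonds change the electronic energy at B3LYP-D3(BJ)/def2-SVP in the gas phase lies 7.2 kcal/mol above the complex of the two partners; C7-C3 measures 2.68 Å (bond order 0.05), C2-C1 measures 3.01 Å (0.05).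

Where does the transition state lie? The transition state lies at 41% of the stretch of the path in which the bonds change.

How high does the energy stand there? The calculation gives a barrier of 11.6 kcal/mol in electronic energy above the complex of the two partners at B3LYP-D3(BJ)/def2-SVP in the gas phase. Beside it stands a barrier of 13.1 kcal/mol in electronic energy above the complex of the two partners at ωB97M-V/def2-TZVP//B3LYP-D3(BJ)/def2-SVP in the gas phase.

How far have the forming bonds changed at that point? At the transition state the two forming bonds stand, on average, at 24% of their change in bond order; under 40% counts as early and over 60% as late, so it is early; the per cent of the stretch measures something else, the place on the way. Along the path the bonds change in one stage.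

Next, the atoms to look at are C7 and C3 once more, with C2 and C1: 51% of the way along the stretch of the path in which the bonds change the electronic energy at B3LYP-D3(BJ)/def2-SVP in the gas phase lies 10.0 kcal/mol above the complex of the two partners; C7-C3 measures 2.21 Å (bond order 0.37), C2-C1 measures 2.41 Å (0.39).

At 51% of that stretch the path is not yet at its end: the energy there lies 72.2 kcal/mol above the minimum at the product end of the path. The calculation finds a reaction energy in electronic energy between the minima at the two ends of the path at B3LYP-D3(BJ)/def2-SVP in the gas phase that comes to -62.2 kcal/mol. On the same geometries the more reliable ωB97M-V/def2-TZVP gives this step a reaction energy of -70.6 kcal/mol.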